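`[Cl:7][C:6][Cl:2].CC(C)(c1c(F)c(F)c(F)c(F)c1F)[C:4]#[CH:1]`

Both reactions start from the same carbene, `[Cl:7][C:6][Cl:2]`: C6 with two chlorines on it. Both partners are terminal alkynes. In each, C1 carries the hydrogen and C4 carries a carbon that bears two methyl groups. The bonds I have to watch are also the same in both. C6-C1 forms. C6-C4 forms. C1-C4 is drawn triple in the alkyne and double in the product. Each product has a three-membered ring.

I write the pentafluorophenyl member down: `[Cl:7][C:6][Cl:2].CC(C)(c1c(F)c(F)c(F)c(F)c1F)[C:4]#[CH:1]>>CC(C)(c1c(F)c(F)c(F)c(F)c1F)[C:4]1=[CH:1][C@:6]1([Cl:7])[Cl:2]`. Then the 4-bromophenyl member: `[Cl:7][C:6][Cl:2].CC(C)(c1ccc(Br)cc1)[C:4]#[CH:1]>>CC(C)(c1ccc(Br)cc1)[C:4]1=[CH:1][C@:6]1([Cl:7])[Cl:2]`.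

One thing differs: the aryl group on the dimethyl carbon. Where does it sit? It is on no reacting atom. It is next to none either, as the dimethyl carbon stands between the aryl ring and C4. The fluorines and the bromine stand on the aryl ring itself. That settles the location. Now the open questions. Does a change out there reach the barrier at all? Does it reach the new bonds at the transition state? Does it reach the energy of the whole step?

I need energies for this. The level is ωB97M-V/def2-TZVP//B3LYP-D3(BJ)/def2-SVP in the gas phase and the energies are given in electronic energy, unless something else is named; a barrier is counted from the separated molecules. I take the barrier of each member, in the order I wrote them down, starting from the 4-bromophenyl side of the comparison. From the 4-bromophenyl member to the pentafluorophenyl member the barrier in electronic energy above the separated molecules at ωB97M-V/def2-TZVP//B3LYP-D3(BJ)/def2-SVP in the gas phase goes down by 1.4 kcal/mol, from 2.2 kcal/mol to 0.8 kcal/mol.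

Now I go to the transition states. Bond orders are Wiberg bond orders in the IAO basis, at B3LYP-D3(BJ)/def2-SVP. Where does each saddle point lie on the way from alkyne to ring? The transition state is early in both members.

Next, the new bonds, one at a time. The aryl group hangs on the carbon attached to C4. C1 carries only its hydrogen. My next bond is C6-C4, and then C6-C1. How much of its change in bond order has each one made in each member? How evenly do the two run? The two members are about the same in the mean share of their change in bond order that the two forming bonds have made, the share of its change in bond order that C6-C1 has made, the share of its change in bond order that C6-C4 has made and the synchronicity, all at the transition state.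

That leaves the end of the step. Each member finishes with C6 bonded to both C1 and C4, and the aryl group still on the dimethyl carbon. Where does each one end in energy? The reaction energy in electronic energy between the separate, relaxed molecules of the two sides at ωB97M-V/def2-TZVP//B3LYP-D3(BJ)/def2-SVP in the gas phase for the pentafluorophenyl member, -69.3 kcal/mol, is lower than that for the 4-bromophenyl member, -67.9 kcal/mol.

One more comparison of the two barriers remains, with the energies taken from the method that built the geometries. The barrier in electronic energy above the separated molecules at B3LYP-D3(BJ)/def2-SVP in the gas phase for the pentafluorophenyl member, -4.7 kcal/mol, is lower than that for the 4-bromophenyl member, -3.1 kcal/mol.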